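Every bond stays in place across this step, and the start and the end are drawn alike: `O=C(O)c1cccc(CN2C(=O)/C(=[C:2](/c3ccc(Cl)cc3)[CH:3]3[CH2:1][CH2:6][CH2:5][CH2:4][CH2:7]3)c3ccccc32)c1`. The moving part is the saturated carbon ring C3-C7-C4-C5-C6-C1, which hangs from the alkene carbon C2 through C3. What happens here is a cyclohexane ring moving out of its chair. The ring methylenes C1 and C7 flank C3, and C4, C5 and C6 complete the far side of the ring. Besides that ring, C2 carries a chlorophenyl ring and is double-bonded to a lactam ring fused to benzene, and the lactam nitrogen bears a benzyl group with a carboxylic acid on its aromatic ring. Behind the energies and structures stands OrbMol v2, which is a neural network potential.

The forecaster took the ring for plain cyclohexane with one substituent, at C3, and started from the parent profile. Leaving the chair meant, in that view, forcing one end of the ring through a geometry where most ring atoms approached a plane, the torsions around them nearly eclipsed and the angles opened. The twist-boat was expected to settle partway up that climb, keeping some eclipsing and some cross-ring crowding. The large alkene carbon C2 was judged locked against rotation about C2-C3, with the hydrogen on C3 lying roughly in the alkene plane and C1 and C7 straddling it. The forecaster reasoned that the path would prefer to flatten at the far end, near C4 and C5, leaving the substituent almost undisturbed, and that C2 could sit pseudo-equatorial in the twist-boat at little cost. Any penalty might also be offset by strain already present in the crowded chair, so both values were placed near the parent ones, nudged slightly upward.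

The calculated path runs as follows. In the chair, C2 on C3 is equatorial. From the chair the ring moves to a twist-boat. The total pucker of the ring moves from 0.58 Å through 0.60 Å at the saddle point to 0.80 Å. The zero is the starting form, with gas-phase electronic energy. The computation finds a climb of 11.4 kcal/mol to the saddle point. The barrier rests on a single starting conformer. The guess of 10.8 kcal/mol for the barrier proved 0.6 kcal/mol too low. The step ends 5.6 kcal/mol above its start. The guess for end minus start, 5.7 kcal/mol, ended up 0.1 kcal/mol too high. The potential was trained to match ωB97M-V with def2-TZVPD. The ring then faces a barrier of 5.8 kcal/mol for the way back. This is the first leg of a ring inversion; the way on to the other chair was not computed.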